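`c1ccc([N+:4](=[CH2:6])[O-:9])cc1.CO[CH:1]=[CH2:5]>>CO[C@@H:1]1[CH2:6][N:4](c2ccccc2)[O:9][CH2:5]1`

`CC[N+:4](=[CH2:6])[O-:9].CO[CH:1]=[CH2:5]>>CC[N:4]1[CH2:6][C@H:1](OC)[CH2:5][O:9]1`

The two reactions drawn here belong to one class: read from left to right, each is a 1,3-dipolar cycloaddition of a nitrone to an alkene.

Same in both: the alkene partner, methyl vinyl ether, and the reacting core of the nitrone. Each nitrone has a methylene carbon, C6, double-bonded to N4, and N4 also carries O9. As drawn, N4 has the formal plus charge and O9 the formal minus. In the alkene, the double bond runs between C1, which bears the methoxy group, and C5, a methylene end. Two bonds form in each reaction: C6-C1 and O9-C5. C6-N4 drops to a single bond, and C1-C5 drops to a single bond. No bond breaks outright as drawn.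

The changed group: the phenyl member has a phenyl ring on N4, the ethyl member an ethyl group on N4. So it sits directly on one of the reacting atoms. N4 takes on no new bond itself, but it is bonded to both C6 and O9, and each of those does.

Products: neutral isoxazolidines, rings of five atoms running N4, C6, C1, C5, O9. The methoxy group stays on C1, drawn as a stereocentre, and the phenyl or ethyl group stays on N4.

Either member's barrier starts from the separated molecules; both levels use one set of geometries, optimised at B3LYP-D3(BJ)/def2-SVP; all barriers here are electronic energies in the gas phase; no lower barrier is named where the two lie within 1.0 kcal/mol.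

The phenyl member's barrier stands at 10.1 kcal/mol and the ethyl member's at 15.8 kcal/mol at B3LYP-D3(BJ)/def2-SVP, a gap of 5.7 kcal/mol with the phenyl member as the lower.

At B3LYP-D3(BJ)/def2-TZVP, the phenyl member has a barrier of 14.9 kcal/mol and the ethyl member one of 20.3 kcal/mol; the gap is 5.4 kcal/mol, and the lower barrier is the phenyl member's.

With the change of level the phenyl member's barrier moves by +4.8 kcal/mol and the ethyl member's by +4.5 kcal/mol: the gap (the ethyl member's barrier less the phenyl member's) goes from +5.7 kcal/mol to +5.4 kcal/mol and so moves by 0.3 kcal/mol.

Across 348 counted pairs of 443 reactions in this class, the same change of level moves a barrier by 5.6 kcal/mol in the median and a pair's gap by 0.5 kcal/mol, sizes without sign; eight of ten gaps move by 1.0 kcal/mol or less; 252 of the pairs have a gap that is called at B3LYP-D3(BJ)/def2-SVP: at B3LYP-D3(BJ)/def2-TZVP the order is kept in 223 of these, turned round in 2 and too close to call in 27; this pair is among those counted.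

Turning to a further pair of the class, carry the gap over from B3LYP-D3(BJ)/def2-SVP to B3LYP-D3(BJ)/def2-TZVP unchanged and allow 1.0 kcal/mol, which covers eight cases of ten; a barrier by itself moves by 5.6 kcal/mol in the median, at least twice as far as a gap (0.5 kcal/mol); what is counted is what the change of level does to a pair's gap, not the error of either level.

With 0.3 kcal/mol, the move of this pair's gap lies within the allowance of 1.0 kcal/mol; the pair's order holds: the phenyl member has the lower barrier at B3LYP-D3(BJ)/def2-SVP and at B3LYP-D3(BJ)/def2-TZVP.

How often such an estimate holds was counted on some computed cases of the class; for further cases it may hold less often.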